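I write the step down: `c1(OC[CH:5]=[CH2:9])c(ccc([c:3]1)NC(=O)c1ccc2cn[nH]c2c1)Cl>>[CH2:9]1[c:3]2c(ccc(c2OC[CH:5]1)Cl)NC(=O)c1ccc2cn[nH]c2c1`. I read the neighbours of the reacting atoms. C3 is the ring carbon with the unpaired electron, and it carries no hydrogen. On one side of C3 stands the ring carbon bearing the amide nitrogen. On the other side stands the ring carbon bearing the oxygen of the allyl group. The chlorine sits on the next ring carbon beyond that oxygen-bearing one. From the oxygen, a methylene leads to C5, and C5 is double-bonded to the terminal carbon C9.

The step is a closure of a six-membered ring by an aryl radical on an allyl group.

Now I list the changes. C9-C3 forms. C9-C5 becomes single. Nothing breaks as drawn. In the product, C5 carries the unpaired electron. I count the new ring in the product: six members, one of them oxygen.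

Two questions come next. How close are C9 and C3 at the saddle point? And how long is the double bond there? I find C9-C3 at 2.33 Å at the saddle point, with C9-C5 at 1.35 Å at the transition state. I set beside this C9-C5 measuring 1.32 Å at the reactant end. For the new ring I note C9-C3 at 1.51 Å at the product end of the path and C9-C5 measuring 1.48 Å at the end of the path.

How high is the barrier? I need an energy now, so I fix the convention: gas-phase electronic energy is meant, measured from the minimum at the start of the path. The neural network potential OrbMol v2 gave both energies and geometries. The climb comes out as a 5.4 kcal/mol barrier. Where does the product stand? I get a reaction energy of -39.0 kcal/mol from one end of the path to the other. One starting conformer underlies the barrier. The potential aims to copy ωB97M-V/def2-TZVPD.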